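Notes to self on the nitrile oxide plus fluoroquinone step. On seeing the structures, the forecaster thought of a ring closure in a single transition state. The reaction as drawn is `Cl[C:2]#[N+:4][O-:5].O=C1C=CC(=O)[CH:1]=[C:6]1F>>O=C1C=CC(=O)[C@H:1]2[O:5][N:4]=[C:2](Cl)[C@@:6]12F`. Reading the structures only: C2-C6 forms and O5-C1 forms, and a five-membered ring closes onto the six-membered ring of the quinone. C6 carries the fluorine, C2 carries the chlorine, and C1 carries a hydrogen.

How the forecaster got to its guesses. The forecaster judged the alkene to be electron-poor, and it reasoned that the two carbonyl groups beside it and the fluorine on C6 would pull electron density away. The forecaster assumed that the dipole would still donate from its occupied frontier orbital into the empty orbital of the quinone. It reasoned that two strong new sigma bonds should pay for the conjugation given up in the ring, so the barrier was expected to come out below that of a plain alkene. For the geometry, the forecaster mistook the carbon end of the dipole for the better nucleophilic terminus, which in a nitrile oxide is the oxygen, and it thought that the carbon-oxygen contact would be the longer one at the saddle point. The forecaster thought that building a quaternary centre at C6 would hold the carbon-carbon approach back a bit. With an easy climb and a strong release of energy in mind, the forecaster concluded that both new bonds should still be long at the saddle point.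

Now the calculation, item by item. Names to keep straight: partner A is `[O-:5][N+:4]#[C:2]Cl`, which bears C2, N4 and O5, and partner B is `O=C1C=CC(=O)[C:6](F)=[CH:1]1`, which bears C1 and C6. The reacting atoms form a ring of five atoms at the saddle point, and the vibrational analysis there has a single imaginary frequency of 403i cm-1. Geometry comes next. The optimised saddle point has C2-C6 at 2.18 Å at the transition state. On this carbon-carbon distance, the forecast of 2.20 Å for C2-C6 is 0.02 Å longer than the calculated value and counts as a hit. The other contact is O5-C1 at 2.29 Å. The forecast of 2.40 Å for O5-C1 is 0.11 Å longer than the calculated value and counts as a hit. For reference, the ring once closed has C2-C6 at 1.52 Å at the product end of the path and O5-C1 at 1.46 Å.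

Convention for what follows: bond orders are Wiberg bond orders in the IAO basis and charges are IAO charges, at B3LYP-D3(BJ)/def2-SVP. By that measure, C2-C6 stands at 30% of its change in bond order at the transition state, and O5-C1 stands at 24% of its change in bond order. As an average, the two forming bonds have made 27% of their change in bond order on average. Where the saddle point sits on the path: the blind forecast that the transition state would be early holds: this is an early transition state.

Energies. Convention again, so I do not mix things up later: energies are given in electronic energy at ωB97M-V/def2-TZVP//B3LYP-D3(BJ)/def2-SVP in the gas phase, unless something else is named, and a barrier is counted from the separated molecules. The products side comes with a reaction energy of -46.6 kcal/mol in electronic energy between the separate, relaxed molecules of the two sides at ωB97M-V/def2-TZVP//B3LYP-D3(BJ)/def2-SVP in the gas phase. At the geometry level the climb is a barrier of 5.2 kcal/mol in electronic energy above the separated molecules at B3LYP-D3(BJ)/def2-SVP in the gas phase. The splitting of it has two parts on the cost side, and the electronic distortion energy of partner B at B3LYP-D3(BJ)/def2-SVP in the gas phase, 5.7 kcal/mol, is smaller than that of partner A, 16.5 kcal/mol. Against this stands an electronic interaction energy of -16.9 kcal/mol between the two distorted partners at the transition state at B3LYP-D3(BJ)/def2-SVP in the gas phase. The refined single points give a barrier of 10.1 kcal/mol in electronic energy above the separated molecules at ωB97M-V/def2-TZVP//B3LYP-D3(BJ)/def2-SVP in the gas phase. For that number, the blind forecast of 11.0 kcal/mol for the barrier in electronic energy above the separated molecules at ωB97M-V/def2-TZVP//B3LYP-D3(BJ)/def2-SVP in the gas phase lies 0.9 kcal/mol over the calculated value and counts as a hit.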